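I start with the drawing: `COC(OC)[CH:6]=[O+:1][BH3-:5]>>COC(OC)[CH2:6][O:1][BH2:5]`. The forecaster thought of a hydride moving inside a single adduct. As drawn, from left to right, this step is a hydride shift from boron to carbon in the Lewis adduct of a borane and a carbonyl compound.

I read the left side. B5 sits on O1 and carries three hydrogens, one of them H5. B5 has the negative formal charge and O1 has the positive one. O1 is double-bonded to C6. C6 also carries a hydrogen of its own and the dimethoxymethyl group. Now the right side. The former H5 stands on C6. B5 keeps two hydrogens and stays on O1. C6-O1 drops to a single bond, and both formal charges are gone. I count what must happen: one bond forms and one breaks. H5-C6 forms and B5-H5 breaks. Nothing changes at the two methoxy groups as drawn.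

What should this step cost? The forecaster reasoned that an anionic boron should give up its hydride readily. It argued that a cationic carbon should take that hydride up readily. It expected a large driving force, with a strong carbon-hydrogen bond and a strong boron-oxygen bond replacing weaker ones. The forecaster concluded that so exothermic a transfer within one molecule should keep its barrier in check. It expected an early transition state, with B5-H5 slightly stretched and H5-C6 still long. It guessed one figure for the barrier and one length for each of those two bonds.

I keep my own opinion out of this. I go through the items in order: the barrier, the two lengths, then the look of the transition state.

First I need the saddle point itself. The calculation locates a transition state with a single imaginary frequency of 282i cm-1. Along the path the bonds change in one stage.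

How high is the climb? Unless something else is named, an energy here is a free energy (harmonic, 1 M) at ωB97M-V/def2-TZVP on geometries from B3LYP-D3(BJ)/def2-SVP in the gas phase, and a barrier is counted from the reactant at its lowest located minimum. The calculation gives a barrier in free energy (harmonic, 1 M) above the reactant at its lowest located minimum at ωB97M-V/def2-TZVP//B3LYP-D3(BJ)/def2-SVP in the gas phase that comes to 13.3 kcal/mol. The blind forecast of 13.0 kcal/mol for the barrier in free energy (harmonic, 1 M) above the reactant at its lowest located minimum at ωB97M-V/def2-TZVP//B3LYP-D3(BJ)/def2-SVP in the gas phase was 0.3 kcal/mol too low, which counts as a hit.

I also want the energy of the whole step. I note a reaction energy of -39.8 kcal/mol in free energy (harmonic, 1 M) between the separate, relaxed molecules of the two sides at ωB97M-V/def2-TZVP//B3LYP-D3(BJ)/def2-SVP in the gas phase.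

Geometry is next, and I take the bond that breaks. The optimised structures have a B5-H5 distance of 1.22 Å at the reactant end of the path and a B5-H5 distance of 1.24 Å at the transition state. The forecast of 1.35 Å for B5-H5 was 0.11 Å too long.

Now the bond that forms. The path closes with an H5-C6 distance of 1.10 Å at the product end of the path. The saddle point holds an H5-C6 distance of 2.06 Å at the transition state. The forecast of 1.50 Å for H5-C6 was 0.56 Å too short.

That finishes the lengths, and I move to the electrons. By bond order is meant the Wiberg bond order in the IAO basis, by charge the IAO charge, at B3LYP-D3(BJ)/def2-SVP. I read H5-C6 with a bond order of 0.07 at the transition state and B5-H5 with a bond order of 0.86. Around O1 stand C6-O1 with a bond order of 1.55 and B5-O1 with a bond order of 0.53.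

I take the charges in pairs, one atom at a time. B5 shows -0.25 e on B5 at the reactant end of the path and -0.19 e on B5 at the transition state. C6 shows 0.26 e on C6 at the reactant end of the path and 0.30 e on C6 at the transition state. H5 shows -0.02 e on H5 at the reactant end of the path and -0.02 e on H5 at the transition state.

What moves in the motion across the saddle? Of the stretching of the two forming and breaking bonds in the imaginary mode, H5-C6 makes up 99%. Of the stretching of the two forming and breaking bonds in the imaginary mode, B5-H5 makes up 1%.

I want one further measure. The computed path has a synchronicity of 0.62 at the transition state.

My final question is how far the bonds have come. H5-C6 stands at 5% of its change in bond order at the transition state, and B5-H5 stands at 10% of its change in bond order. The two forming and breaking bonds have made 7% of their change in bond order on average. The blind forecast that the transition state would be early holds: the transition state is early.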